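Let us begin with what the drawing puts around the reacting atoms: `Fc1cc(F)cc([C:9]#[N+:5][CH-:7][C:10]2=[C:4]([CH3:2])CCC2)c1>>Fc1cc(F)cc(/[CH:9]=[N:5]/[CH:7]=[C:10]2/CCC[C:4]2=[CH2:2])c1`. On the left, C9 carries a phenyl ring with two fluorine atoms on it, and C9 is triply bonded to N5. N5 has a formal plus charge. Its other neighbour is C7, which has one hydrogen and a formal minus charge. C7 is bonded to C10, and C10 is doubly bonded to C4. The reactant has one carbon ring of five members besides the phenyl ring. C10 and C4 both belong to that ring. C4 also carries a methyl group, C2, and H2 is one of its three hydrogens.

Now we trace the chain from that methyl carbon to the far end: C2, C4, C10, C7, N5, C9. On the right, the former H2 sits on C9, so H2-C2 breaks and H2-C9 forms. Along the chain, C2-C4 rises to a double bond, C4-C10 drops to a single bond, C10-C7 rises to a double bond, and N5-C9 drops from a triple to a double bond. C4 now carries a methylene end, and the product has no formal charges.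

The step drawn here, read from left to right, is a [1,6] shift of hydrogen from a methyl group, cis to the dipole on the far carbon of the vinyl group, to the nitrile carbon of a C-vinyl nitrile ylide, giving a 2-azatriene.

What number do we call the barrier of this step? How far does that number move on the same structures when the level of theory changes? And how far does it move with a continuum around the molecule?

We fix our convention here: the level is ωB97M-V/def2-TZVP//B3LYP-D3(BJ)/def2-SVP in the gas phase, the energies are given in electronic energy and a barrier is counted from the reactant at its lowest located minimum, unless something else is named. For H2 travelling from C2 to C9, the calculation finds a barrier of 17.3 kcal/mol at ωB97M-V/def2-TZVP//B3LYP-D3(BJ)/def2-SVP in the gas phase, in electronic energy, above the reactant at its lowest located minimum.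

Next, we keep the structures fixed and change only the method. Level after level on the same structures (the saddle point and the minima on both sides, from B3LYP-D3(BJ)/def2-SVP), the barrier in electronic energy above the reactant at its lowest located minimum in the gas phase reads 14.1 kcal/mol at B3LYP-D3(BJ)/def2-SVP, 16.6 kcal/mol at M06-2X/6-31G(d), 16.1 kcal/mol at ωB97X-D/6-311+G(d,p), 15.1 kcal/mol at ωB97X-D/def2-SVP and 17.3 kcal/mol at ωB97M-V/def2-TZVP.

We take three of these against the level of the geometry, one pair at a time. For the first pair, in electronic energy in the gas phase, the change from B3LYP-D3(BJ)/def2-SVP to M06-2X/6-31G(d)//B3LYP-D3(BJ)/def2-SVP raises the barrier, counted from the reactant at its lowest located minimum, by 2.5 kcal/mol. For the second pair, in electronic energy in the gas phase, the change from B3LYP-D3(BJ)/def2-SVP to ωB97X-D/6-311+G(d,p)//B3LYP-D3(BJ)/def2-SVP raises the barrier, counted from the reactant at its lowest located minimum, by 2.0 kcal/mol. For the third pair, in electronic energy in the gas phase, the change from B3LYP-D3(BJ)/def2-SVP to ωB97X-D/def2-SVP//B3LYP-D3(BJ)/def2-SVP moves the barrier, counted from the reactant at its lowest located minimum, by 1.0 kcal/mol: the two values count as about the same.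

What happens when we surround the molecule with a continuum? We start with this model: at B3LYP-D3(BJ)/def2-SVP, in electronic energy, a conductor-like polarizable continuum model of acetonitrile in place of the gas phase raises the barrier, counted from the reactant at its lowest located minimum, by 1.2 kcal/mol. Now we change the model: at B3LYP-D3(BJ)/def2-SVP, in electronic energy, the SMD (solvation model based on density) continuum model of acetonitrile in place of the gas phase raises the barrier, counted from the reactant at its lowest located minimum, by 1.7 kcal/mol. The remaining case is another solvent: at B3LYP-D3(BJ)/def2-SVP, in electronic energy, a conductor-like polarizable continuum model of toluene in place of the gas phase moves the barrier, counted from the reactant at its lowest located minimum, by 0.6 kcal/mol: the two values count as about the same.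

Where does the step lead? The step has a reaction energy of -18.9 kcal/mol at B3LYP-D3(BJ)/def2-SVP in the gas phase, in electronic energy, between the minima at the two ends of the path. The step shows a reaction energy of -24.3 kcal/mol at ωB97M-V/def2-TZVP//B3LYP-D3(BJ)/def2-SVP in the gas phase, in electronic energy, between the minima at the two ends of the path.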